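`c1cc[c:2]([N+:5]#[C-:6])c(-c2ccoc2)c1`

In the reactant, the benzene ring carbon C2 carries N5 of an isocyanide group, with N5 formally positive and the terminal carbon C6 formally negative. The ring carbon next to C2 bears a furan ring. The reaction as drawn is `c1cc[c:2]([N+:5]#[C-:6])c(-c2ccoc2)c1>>c1cc[c:2]([C:6]#[N:5])c(-c2ccoc2)c1`. The step drawn here, read from left to right, is a rearrangement of an isocyanide to a nitrile. C2-C6 forms and C2-N5 breaks, while N5 and C6 stay bonded to each other and the product carries no formal charges.

The forecaster pictured C2 moving from N5 onto C6 through a bridged arrangement. It reasoned that an aryl carbon should migrate more easily than an alkyl group, because the ring's pi system could support that arrangement. The furan ring should take no direct part in the bond changes. It should add a little electron density to the benzene ring and slightly lower the barrier. From the structures one would expect a barrier typical of aryl isocyanides, somewhat below that of alkyl analogues. The forecaster reasoned that a formally zwitterionic isocyanide with a carbenoid-like terminal carbon should release energy on becoming a nitrile with a conventional triple bond. It expected the conjugation with the aryl ring to be similar on both sides, so that the substituents should hardly change the reaction energy.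

A calculated barrier needs a stated convention. Unless something else is named, an energy here is an electronic energy at ωB97M-V/def2-TZVP on geometries from B3LYP-D3(BJ)/def2-SVP in the gas phase, and a barrier is counted from the reactant at its lowest located minimum. The rearrangement has a barrier in electronic energy above the reactant at its lowest located minimum at ωB97M-V/def2-TZVP//B3LYP-D3(BJ)/def2-SVP in the gas phase that comes to 36.3 kcal/mol. The blind forecast of 37.0 kcal/mol for the barrier in electronic energy above the reactant at its lowest located minimum at ωB97M-V/def2-TZVP//B3LYP-D3(BJ)/def2-SVP in the gas phase lies 0.7 kcal/mol over the calculated value and counts as a hit. Between the two ends of the step, the calculation finds a reaction energy in electronic energy between the separate, relaxed molecules of the two sides at ωB97M-V/def2-TZVP//B3LYP-D3(BJ)/def2-SVP in the gas phase that comes to -20.0 kcal/mol. The blind forecast of -22.0 kcal/mol for the reaction energy in electronic energy between the separate, relaxed molecules of the two sides at ωB97M-V/def2-TZVP//B3LYP-D3(BJ)/def2-SVP in the gas phase lies 2.0 kcal/mol under the calculated value and counts as a hit.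

The count can also begin elsewhere, and a second starting point yields a barrier in electronic energy above the minimum at the reactant end of the path at ωB97M-V/def2-TZVP//B3LYP-D3(BJ)/def2-SVP in the gas phase that comes to 36.3 kcal/mol. The level of theory is a further choice. The barrier in electronic energy above the reactant at its lowest located minimum in the gas phase, always with the saddle point and the minima on both sides as optimised at B3LYP-D3(BJ)/def2-SVP, comes to 41.2 kcal/mol at B3LYP-D3(BJ)/def2-SVP, 37.2 kcal/mol at M06-2X/def2-TZVP, 40.1 kcal/mol at PBE0-D3(BJ)/def2-SVP, 37.6 kcal/mol at ωB97X-D/6-311+G(d,p) and 36.3 kcal/mol at ωB97M-V/def2-TZVP. Relative to the geometry's own level, in electronic energy in the gas phase, the change from B3LYP-D3(BJ)/def2-SVP to M06-2X/def2-TZVP//B3LYP-D3(BJ)/def2-SVP lowers the barrier, counted from the reactant at its lowest located minimum, by 3.9 kcal/mol. In electronic energy in the gas phase, the change from B3LYP-D3(BJ)/def2-SVP to PBE0-D3(BJ)/def2-SVP//B3LYP-D3(BJ)/def2-SVP lowers the barrier, counted from the reactant at its lowest located minimum, by 1.1 kcal/mol. In electronic energy in the gas phase, the change from B3LYP-D3(BJ)/def2-SVP to ωB97X-D/6-311+G(d,p)//B3LYP-D3(BJ)/def2-SVP lowers the barrier, counted from the reactant at its lowest located minimum, by 3.6 kcal/mol.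

The medium is the last choice, tried with two continuum models for each of two solvents. Going from the gas phase to a conductor-like polarizable continuum model of acetonitrile at B3LYP-D3(BJ)/def2-SVP, in electronic energy, moves the barrier, counted from the reactant at its lowest located minimum, by 0.1 kcal/mol, which counts as about the same. Going from the gas phase to the SMD (solvation model based on density) continuum model of acetonitrile at B3LYP-D3(BJ)/def2-SVP, in electronic energy, moves the barrier, counted from the reactant at its lowest located minimum, by 0.5 kcal/mol, which counts as about the same. Going from the gas phase to a conductor-like polarizable continuum model of toluene at B3LYP-D3(BJ)/def2-SVP, in electronic energy, moves the barrier, counted from the reactant at its lowest located minimum, by 0.1 kcal/mol, which counts as about the same. Going from the gas phase to the SMD (solvation model based on density) continuum model of toluene at B3LYP-D3(BJ)/def2-SVP, in electronic energy, moves the barrier, counted from the reactant at its lowest located minimum, by 0.2 kcal/mol, which counts as about the same.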